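`[CH:8]#[N+:9][O-:5].CC(C)N(C)[C:7]#[N:2]>>CC(C)N(C)[c:7]1[o:5][n:9][cH:8][n:2]1`

`C=C[C:8]#[N+:9][O-:5].CC(C)N(C)[C:7]#[N:2]>>C=C[c:8]1[n:9][o:5][c:7](N(C)C(C)C)[n:2]1`

Each of the two reactions drawn here, read from left to right, is a 1,3-dipolar cycloaddition of a nitrile oxide to a cyano group.

The single change between the two structures is the group on C8: the hydrogen member has a hydrogen atom there, the vinyl member a vinyl group, two carbons joined by a double bond. C8 is the carbon end of the nitrile oxide, triple-bonded to N9, which carries a formal plus charge and is joined to O5, which carries a formal minus charge. The partner is one molecule in both members: a central nitrogen bearing a methyl group, an isopropyl group and a cyano group, whose carbon is C7 and whose nitrogen is N2. Two bonds form: C8-N2 and O5-C7. Neither reaction has a bond drawn as breaking. The triple bonds C8-N9 and N2-C7 end up as bonds of a ring. The changed group stands directly on C8, an atom that takes a new bond. Each product is an uncharged five-membered oxadiazole ring, running O5, N9, C8, N2, C7 and back to O5. The hydrogen member's product keeps its hydrogen atom on C8, the vinyl member's keeps its vinyl group there, and in both the nitrogen with the methyl and isopropyl groups stays on C7.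

The numbers compared are barriers at B3LYP-D3(BJ)/def2-SVP in the gas phase; both kinds of energy are computed on one set of geometries, optimised at B3LYP-D3(BJ)/def2-SVP, with the harmonic frequencies from there; the zero of both barriers is the separated molecules; at 1.0 kcal/mol or less a gap counts as too close to call; 298.15 K and 1 atm, ideal gas, are the conditions of the free energies; at the saddle point the two molecules move as one: of two molecules' translation and rotation only one molecule's is left, and the free energy counts that loss where the electronic energy does not.

In electronic energy the barrier is 10.4 kcal/mol for the hydrogen member and 6.8 kcal/mol for the vinyl member; the gap is 3.6 kcal/mol, and the lower barrier is the vinyl member's.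

For the hydrogen member the barrier in free energy is 21.7 kcal/mol, for the vinyl member it is 19.6 kcal/mol; between the two lies a gap of 2.1 kcal/mol, the vinyl member being the lower.

The barriers move by +11.3 kcal/mol for the hydrogen member and by +12.8 kcal/mol for the vinyl member between electronic energy and free energy; taken as the vinyl member's barrier less the hydrogen member's, the gap is -3.6 kcal/mol in electronic energy and -2.1 kcal/mol in free energy, a move of 1.5 kcal/mol.

With 60 pairs of 45 reactions of this class counted, a barrier's move has a median size of 12.4 kcal/mol, a gap's move one of 0.7 kcal/mol, and eight of ten gaps move by no more than 1.2 kcal/mol; where the gap is called in electronic energy, in 44 pairs, the order holds in free energy in 36, turns in none and is too close to call in 8; this pair is among those counted.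

Where a further pair of the class comes in, take the gap in electronic energy as the estimate of the gap in free energy, usually to within 1.2 kcal/mol; a barrier by itself moves by 12.4 kcal/mol in the median, at least twice as far as a gap (0.7 kcal/mol); the 1.2 kcal/mol comes from the spread of the gaps' moves and says nothing of the error of the harmonic treatment.

With 1.5 kcal/mol, the move of this pair's gap lies beyond the allowance of 1.2 kcal/mol; the order of the two holds, with the vinyl member the lower in electronic energy as in free energy.

How often such an estimate holds was counted on some computed cases of the class; for further cases it may hold less often.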